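`[CH2:1]=[O+:3][O-:6].C1CC1C[OH:4]`

The reacting carbon C1 carries two hydrogens and a double bond to O3, which in turn bears O6; the reacting oxygen O4 carries H4 and a methylene group, whose carbon is attached to a cyclopropane ring: `[CH2:1]=[O+:3][O-:6].C1CC1C[OH:4]>>C1CC1C[O:4][CH2:1][O:3][OH:6]`. As drawn, from left to right, this step is an addition of the O-H bond of a single water or alcohol molecule across a carbonyl oxide, computed in the gas phase. On the left stand two molecules. One, `[CH2:1]=[O+:3][O-:6]`, is the carbonyl oxide, a chain of the three atoms C1, O3 and O6 with a formal positive charge on O3 and a formal negative charge on O6. The other, `[OH:4]CC1CC1`, is cyclopropylmethanol. On the right stands one molecule, `[OH:6][O:3][CH2:1][O:4]CC1CC1`, which has no formal charges and holds the chain O4, C1, O3, O6, H4. It is an ether at O4 and a hydroperoxide at O6. C1-O4 is a new bond. O4-H4 breaks, and H4 passes from O4 to O6, where O6-H4 forms. C1-O3 drops to a single bond. On the product side C1 is a methylene carbon between O3 and O4. The comparison is of electronic energies in the gas phase; the geometries come from B3LYP-D3(BJ)/def2-SVP and stay the same at both levels; by reaction energy is meant the difference between the separate, relaxed molecules of the two sides. This step's reaction energy reads -51.2 kcal/mol at B3LYP/def2-SVP and -55.3 kcal/mol at B3LYP-D3(BJ)/def2-SVP; that is a shift of -4.1 kcal/mol. For this class (124 counted steps), the shift has a median of -4.9 kcal/mol, eight of ten from -6.9 kcal/mol to -2.9 kcal/mol; this step, one of those counted, lies inside that span. Given a further step of the class, its reaction energy at B3LYP/def2-SVP less 4.9 kcal/mol stands for the one at B3LYP-D3(BJ)/def2-SVP, with a margin of 2.0 kcal/mol (how far that span reaches from its median); the margin is on the shift between the two levels alone, not on how accurate either level is. Applied to this step, the rule turns -51.2 kcal/mol into -56.1 kcal/mol (less 4.9 kcal/mol); at B3LYP-D3(BJ)/def2-SVP the calculation gives -55.3 kcal/mol, 0.8 kcal/mol away, inside the margin; taken over unchanged, the value at B3LYP/def2-SVP would lie 4.1 kcal/mol from the one at B3LYP-D3(BJ)/def2-SVP.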